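Here is the step on the board today, so read it with me: `[c:7]1(c2oc(nc2ccc1)N(CCC#N)N)[Cl:2].[c:8]1([O-:6])ccc(cc1)F>>c1c[c:8]([O:6][c:7]2c3c(ccc2)nc(N(N)CCC#N)o3)ccc1F.[Cl-:2]`

The forecaster thought the ring of the substrate would be only weakly activated at C7. What happens here is an attack by an anion on an aromatic carbon that bears a halogen. You can read two changes off the drawing: C7-O6 forms and C7-Cl2 breaks.

What did the forecaster make of the ring? It reasoned that the ring oxygen next to C7 would withdraw inductively and give density back by donation. The forecaster argued that the oxazole nitrogen could take up no negative charge directly. It judged that the amino-substituted oxazole carbon would push density into the heterocycle. It thought the cyano group too remote to help beyond a small field effect. The forecaster inferred that no strong acceptor would be there to hold a true anionic adduct. The 4-fluorophenoxide should be a soft, delocalised nucleophile.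

And how did the forecaster arrive at a barrier? The forecaster pictured the two partners held together by weak contacts from hydrogens to the phenoxide oxygen. It reasoned that this binding would be partly given up to reach C7, and that the barrier would be raised by that loss.

What about the geometry? The forecaster expected poor activation to give a forming bond that would be clearly developed at the saddle point. That bond should be longer there than in a finished ether. It reasoned that loss of chloride would accompany attack, and that C7-Cl2 would be clearly stretched.

Now you turn from the drawing to the calculation. The energies and structures rest on a neural network potential, OrbMol v2. Energies are gas-phase electronic energy, measured from the complex of the two partners.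

How high is the step? This step carries a barrier of 22.2 kcal/mol. The blind forecast of 25.0 kcal/mol for the barrier lies 2.8 kcal/mol over the calculated value. And the two sides of the step? Next comes a reaction energy of -23.8 kcal/mol, between the path's two minima, with the products still together as one complex. The barrier is counted from a single conformer and arrangement of the partners, and a lower one is not ruled out.

Let us look closely at the saddle point. Bond orders (Wiberg) and charges are from GFN2-xTB. Where does the charge sit in that picture? The 4-fluorophenoxide has given up electron density at the transition state, and the substrate has taken up electron density at the transition state.

Take the new bond to oxygen. The product has C7-O6 measuring 1.37 Å at the path's product end, and the saddle point has C7-O6 at 1.76 Å in the transition state. The guess of 1.82 Å for C7-O6 is 0.06 Å longer than the calculated value. The saddle point also carries a bond order of 0.49 for C7-O6 and a bond order of 1.21 for C8-O6.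

What remains of the bond to chlorine? The saddle point carries a bond order of 0.85 for C7-Cl2. The reactant has C7-Cl2 measuring 1.72 Å at the path's reactant end, and the saddle point has a C7-Cl2 distance of 1.82 Å at the transition state. The guess of 2.12 Å for C7-Cl2 is 0.30 Å longer than the calculated value. The potential imitates ωB97M-V in def2-TZVPD. One shift fitted to DFT on related steps lowered the energy of the saddle point by three tenths of a kcal/mol.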